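Two bonds have to be made in `[CH:4]#[N+:9][O-:8].C=CCN1C(=O)[CH:5]=[CH:3]C1=O>>C=CCN1C(=O)[C@@H:5]2[CH:4]=[N:9][O:8][C@@H:3]2C1=O`: C4-C5 and O8-C3. No bond has to be broken outright. C5-C3 drops to a single bond, and C4-N9 goes from a triple bond to a double bond. N9-O8 is drawn as a single bond on both sides.

Which molecules supply these atoms? One reactant, `[CH:4]#[N+:9][O-:8]`, is a nitrile oxide: a chain of three atoms in which C4 carries one hydrogen and a triple bond to N9, N9 bears a formal positive charge and O8 a formal negative charge. The other reactant, `C=CCN1C(=O)[CH:5]=[CH:3]C1=O`, is a maleimide: a ring of five atoms made of the imide nitrogen, two carbonyl carbons, and C5 and C3, which are joined by a double bond.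

Which end goes to which? C4 joins C5 and O8 joins C3, so each end of the chain takes one end of the ring's double bond. Each of C5 and C3 carries one hydrogen and stands next to a carbonyl carbon.

What else takes part? The imide nitrogen also bears an allyl group, and its terminal carbon-carbon double bond stands unchanged in the product. The two carbonyl groups of the imide ring stand unchanged as well.

What does the product look like? In `C=CCN1C(=O)[C@H:3]2[O:8][N:9]=[CH:4][C@H:5]2C1=O` a new ring runs through C4, N9, O8, C3 and C5, and it shares C5-C3 with the imide ring. As drawn, N9 and O8 bear no formal charge there, and C4 keeps its hydrogen.

What shape does the step pass through? At the saddle point the reacting atoms form a ring of five atoms: C4, N9, O8, C3 and C5.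

How high is that saddle point?

Energies are electronic, at B3LYP-D3(BJ)/def2-SVP; the barrier is counted from the complex of the two partners; each number in a solvent rests on single points at the gas-phase geometries and is set against the gas phase; 0.5 kcal/mol or less counts as about the same. The calculation finds for this step a barrier of 13.6 kcal/mol in the gas phase.

The conductor-like model lowers the barrier by 0.3 kcal/mol in acetonitrile and lowers it by 0.2 kcal/mol in toluene: both count as about the same as in the gas phase. SMD lowers the barrier by 0.2 kcal/mol in acetonitrile and raises it by 0.1 kcal/mol in toluene: both count as about the same as in the gas phase. The conductor-like model and SMD lie within 0.5 kcal/mol of each other in the barrier, for each solvent.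

Charges are IAO charges. The labelled atoms are C4, N9 and O8 of the nitrile oxide chain and C5 and C3 of the imide ring, and at them C4-C5 and O8-C3 form, C5-C3 drops to a single bond and C4-N9 drops to a double bond. Signs aside, the labelled atoms bear 0.21 e less charge at the transition state than at the reactant end of the path. Of every 100 steps computed alike whose labelled atoms bear over 0.10 e less charge, signs aside, at the transition state, acetonitrile in the conductor-like model lowers the barrier in 31, leaves it about the same in 38 and raises it in 31: this step is one of the 38 with about the same barrier; in SMD acetonitrile leaves this step's barrier about the same.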